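The step is drawn as `CC[C:9](=O)[O:6]/[C:3](C)=[N:1]/C1OCCO1>>CC[C:9](=O)[N:1](C1OCCO1)[C:3](C)=[O:6]`. On the left, C9 is a carbonyl carbon bearing an ethyl group, which makes a propanoyl group, and this group is attached to O6. O6 is bonded in turn to C3. C3 carries a methyl group and a double bond to N1. N1 bears a ring carbon flanked by two oxygen atoms. That ring has five members. N1 and C9 are linked through C3 and O6. On the right, N1 carries the propanoyl group, the same ring and an acetyl group made of C3, its methyl group and O6. So the new bond N1-C9 forms, O6-C9 breaks, C3-O6 rises to a double bond and C3-N1 drops to a single bond. The step drawn here, read from left to right, is a Mumm rearrangement.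

The saddle point and the minima on both sides were optimised at B3LYP-D3(BJ)/def2-SVP in the gas phase, and each further level is a single point on those geometries. How high does this saddle point stand above the reactant? How far does that number differ from level to level? Unless the sentence names something else, read every energy as electronic energy at B3LYP-D3(BJ)/def2-SVP in the gas phase and every barrier as measured from the reactant at its lowest located minimum.

The basis set comes first: in electronic energy in the gas phase, the change from B3LYP-D3(BJ)/def2-SVP to B3LYP-D3(BJ)/def2-TZVP//B3LYP-D3(BJ)/def2-SVP moves the barrier, counted from the reactant at its lowest located minimum, by 0.6 kcal/mol: the two values count as about the same. A second basis set is next: in electronic energy in the gas phase, the change from B3LYP-D3(BJ)/def2-SVP to B3LYP-D3(BJ)/6-31G(d)//B3LYP-D3(BJ)/def2-SVP moves the barrier, counted from the reactant at its lowest located minimum, by 0.3 kcal/mol: the two values count as about the same. The third level keeps that basis set and leaves the dispersion term out: in electronic energy in the gas phase, the change from B3LYP-D3(BJ)/def2-SVP to B3LYP/6-31G(d)//B3LYP-D3(BJ)/def2-SVP raises the barrier, counted from the reactant at its lowest located minimum, by 2.1 kcal/mol. A change of functional on the original basis set comes next: in electronic energy in the gas phase, the change from B3LYP-D3(BJ)/def2-SVP to PBE0-D3(BJ)/def2-SVP//B3LYP-D3(BJ)/def2-SVP moves the barrier, counted from the reactant at its lowest located minimum, by 0.1 kcal/mol: the two values count as about the same. The last level changes functional and basis set at once: in electronic energy in the gas phase, the change from B3LYP-D3(BJ)/def2-SVP to M06-2X/6-311+G(d,p)//B3LYP-D3(BJ)/def2-SVP raises the barrier, counted from the reactant at its lowest located minimum, by 4.4 kcal/mol.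

Now the barriers themselves. The reactant faces a barrier of 14.8 kcal/mol in electronic energy above the reactant at its lowest located minimum at B3LYP-D3(BJ)/def2-SVP in the gas phase. The first single point gives a barrier of 15.4 kcal/mol in electronic energy above the reactant at its lowest located minimum at B3LYP-D3(BJ)/def2-TZVP//B3LYP-D3(BJ)/def2-SVP in the gas phase. The second puts the saddle point at a barrier of 14.5 kcal/mol in electronic energy above the reactant at its lowest located minimum at B3LYP-D3(BJ)/6-31G(d)//B3LYP-D3(BJ)/def2-SVP in the gas phase. The third yields a barrier of 16.9 kcal/mol in electronic energy above the reactant at its lowest located minimum at B3LYP/6-31G(d)//B3LYP-D3(BJ)/def2-SVP in the gas phase. The fourth comes out as a barrier of 14.7 kcal/mol in electronic energy above the reactant at its lowest located minimum at PBE0-D3(BJ)/def2-SVP//B3LYP-D3(BJ)/def2-SVP in the gas phase. The calculation closes the series with a barrier of 19.2 kcal/mol in electronic energy above the reactant at its lowest located minimum at M06-2X/6-311+G(d,p)//B3LYP-D3(BJ)/def2-SVP in the gas phase.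

What of the far end of the step, the imide drawn on the right? The step ends with a -15.1 kcal/mol reaction energy in electronic energy between the reactant and the product, each at its lowest located minimum at B3LYP-D3(BJ)/def2-SVP in the gas phase. The single points, in the order used above, start with a -12.1 kcal/mol reaction energy in electronic energy between the reactant and the product, each at its lowest located minimum at B3LYP-D3(BJ)/def2-TZVP//B3LYP-D3(BJ)/def2-SVP in the gas phase and a -13.5 kcal/mol reaction energy in electronic energy between the reactant and the product, each at its lowest located minimum at B3LYP-D3(BJ)/6-31G(d)//B3LYP-D3(BJ)/def2-SVP in the gas phase. Next stand a -11.1 kcal/mol reaction energy in electronic energy between the reactant and the product, each at its lowest located minimum at B3LYP/6-31G(d)//B3LYP-D3(BJ)/def2-SVP in the gas phase and a -15.6 kcal/mol reaction energy in electronic energy between the reactant and the product, each at its lowest located minimum at PBE0-D3(BJ)/def2-SVP//B3LYP-D3(BJ)/def2-SVP in the gas phase. The series ends with a -13.0 kcal/mol reaction energy in electronic energy between the reactant and the product, each at its lowest located minimum at M06-2X/6-311+G(d,p)//B3LYP-D3(BJ)/def2-SVP in the gas phase.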